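Two aryl groups stand at the ends of the reacting chain in `FC(F)(F)c1cccc([C:8]#[N+:3][N-:7][C:4](c2ccccc2)=[O:9])c1>>FC(F)(F)c1cccc(-[c:8]2[o:9][c:4](-c3ccccc3)[n:7][n:3]2)c1`: a plain phenyl ring on C4, and on C8 a benzene ring with a trifluoromethyl group meta to C8.

The step drawn here, read from left to right, is a ring closure of an N-acyl nitrile imine to a 1,3,4-oxadiazole.

The molecule on the left is an open chain of five heavy atoms, read as C8, N3, N7, C4, O9. C8 carries its aryl ring and a triple bond to N3. N3 bears a formal plus charge and N7 a formal minus charge. N7 is joined by a single bond to C4, the carbon of a benzoyl group, and O9 is the carbonyl oxygen of that group, double bonded to C4. O9 has C4 as its one neighbour, and C8 has two neighbours, N3 and a ring carbon. No hydrogen stands on any atom of this chain.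

The molecule on the right is an isomer of the one on the left and carries no formal charge. It is an oxadiazole, a ring of five atoms with an aryl group on each of its two carbons. The oxygen O9 links those two carbons, and the two nitrogens are bonded to each other on the opposite side of the ring.

The one new bond is C8-O9, which closes the ring, and no bond is gone outright. In a drawing with localised double bonds, C4-O9 drops to a single bond and N7-C4 rises to a double bond. C8-N3, triple on the left, is a double bond of the ring on the right.

The energies are electronic, in the gas phase; the geometries come from B3LYP-D3(BJ)/def2-SVP and stay the same at both levels; a reaction energy is the difference between the reactant and the product, each at its lowest located minimum.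

For this step the calculation gives a reaction energy of -32.2 kcal/mol at B3LYP/def2-SVP and of -33.2 kcal/mol at B3LYP-D3(BJ)/def2-SVP, a shift of -1.0 kcal/mol.

Within the class, over 134 counted steps, the same change of level shifts the reaction energy by -0.9 kcal/mol in the median, by -1.0 kcal/mol to -0.5 kcal/mol in eight of ten; among those counted, this step lies at the lower end of that span.

For a further step in this class, the estimate of the reaction energy at B3LYP-D3(BJ)/def2-SVP is the value at B3LYP/def2-SVP less 0.9 kcal/mol, with a margin of 0.4 kcal/mol, that span's farthest reach from its median; the margin tells how well the one level can stand in for the other in this class, not how accurate either is.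

On this step: -32.2 kcal/mol less 0.9 kcal/mol gives -33.1 kcal/mol; at B3LYP-D3(BJ)/def2-SVP the calculation gives -33.2 kcal/mol; the difference, 0.1 kcal/mol, is inside the margin. On the same geometries the more reliable ωB97M-V/def2-TZVP gives this step a reaction energy of -42.2 kcal/mol.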